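What does the drawing itself settle? The step as drawn is `N#CC[C:7]1=[CH:9][C:8](=O)[C@@H:5]1F>>N#CC/[C:7]([CH:9]=[C:8]=O)=[CH:5]\F`. The left side holds a four-membered ring. C5 carries the fluorine and one hydrogen, and it is bonded to both C7 and C8. C8 is the carbonyl carbon, C9 carries one hydrogen, and C7 carries a methylene group that ends in the cyano group. On the right the ring is gone: C8-C5 breaks, C8-C9 rises to a double bond, C7-C5 rises to a double bond, and C9-C7 drops to a single bond. C8 keeps its oxygen and C5 keeps its fluorine.

As drawn, from left to right, this step is an electrocyclic ring opening of a cyclobutenone to a vinylketene.

What has to be known now? How high is the climb to the saddle point, and what exactly is being quoted when one number is called the barrier? Does that number stay put when the kind of energy changes, and when the level of theory changes?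

A height means nothing until its terms are named: what follows is electronic energy at ωB97M-V/def2-TZVP on geometries from B3LYP-D3(BJ)/def2-SVP in the gas phase wherever nothing else is named, with each barrier counted from the reactant at its lowest located minimum. In the calculation, the step meets a barrier in electronic energy above the reactant at its lowest located minimum at ωB97M-V/def2-TZVP//B3LYP-D3(BJ)/def2-SVP in the gas phase that comes to 25.6 kcal/mol.

What does that figure leave out? Zero-point energy is the vibrational energy that a molecule retains even in its lowest state. Once it is counted, the step shows a barrier in electronic energy with zero-point energy above the reactant at its lowest located minimum at ωB97M-V/def2-TZVP//B3LYP-D3(BJ)/def2-SVP in the gas phase that comes to 23.9 kcal/mol. Enthalpy is the next kind to check, and it brings a barrier in enthalpy above the reactant at its lowest located minimum at ωB97M-V/def2-TZVP//B3LYP-D3(BJ)/def2-SVP in the gas phase that comes to 23.9 kcal/mol. Free energy comes after that, with a barrier in free energy (harmonic, 1 atm) above the reactant at its lowest located minimum at ωB97M-V/def2-TZVP//B3LYP-D3(BJ)/def2-SVP in the gas phase that comes to 23.8 kcal/mol. How large is that shift when it is taken on its own? Going from electronic energy to free energy (harmonic, 1 atm) at B3LYP-D3(BJ)/def2-SVP in the gas phase lowers the barrier, counted from the reactant at its lowest located minimum, by 1.8 kcal/mol.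

Two further choices remain open to question. The treatment of the low modes is one, and changing it brings a barrier in free energy (low modes after Grimme, 1 atm) above the reactant at its lowest located minimum at ωB97M-V/def2-TZVP//B3LYP-D3(BJ)/def2-SVP in the gas phase that comes to 23.9 kcal/mol. The standard state is the other, and changing that as well brings a barrier in free energy (low modes after Grimme, 1 M) above the reactant at its lowest located minimum at ωB97M-V/def2-TZVP//B3LYP-D3(BJ)/def2-SVP in the gas phase that comes to 23.9 kcal/mol.

A sceptic still has one thing to ask. What do other levels say on the very same structures? The barrier in electronic energy above the reactant at its lowest located minimum in the gas phase, always with the saddle point and the minima on both sides as optimised at B3LYP-D3(BJ)/def2-SVP, comes to 21.7 kcal/mol at B3LYP-D3(BJ)/def2-SVP, 22.7 kcal/mol at B3LYP/6-31G(d), 21.3 kcal/mol at B3LYP-D3(BJ)/def2-TZVP, 23.9 kcal/mol at PBE0-D3(BJ)/def2-TZVP and 25.6 kcal/mol at ωB97M-V/def2-TZVP. Two of these can also be read as shifts against the level that supplied the geometries. First, in electronic energy in the gas phase, the change from B3LYP-D3(BJ)/def2-SVP to B3LYP-D3(BJ)/def2-TZVP//B3LYP-D3(BJ)/def2-SVP moves the barrier, counted from the reactant at its lowest located minimum, by 0.4 kcal/mol, which counts as about the same. Next, in electronic energy in the gas phase, the change from B3LYP-D3(BJ)/def2-SVP to PBE0-D3(BJ)/def2-TZVP//B3LYP-D3(BJ)/def2-SVP raises the barrier, counted from the reactant at its lowest located minimum, by 2.2 kcal/mol.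

One question is left: where does the step lead, once `N#CC/C(C=C=O)=C\F` is reached? The step has a reaction energy of -4.5 kcal/mol in electronic energy between the minima at the two ends of the path at B3LYP-D3(BJ)/def2-SVP in the gas phase. The path shows a reaction energy of -1.3 kcal/mol in electronic energy between the minima at the two ends of the path at ωB97M-V/def2-TZVP//B3LYP-D3(BJ)/def2-SVP in the gas phase.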